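Start with the groups on the reacting atoms, which you can read straight off the drawing, `CS[C:5]([O:4][CH2:2][C:9](OC(F)(F)F)=[CH2:6])=[S:8]>>CS[C:5](=[O:4])[S:8][CH2:6][C:9](OC(F)(F)F)=[CH2:2]`: a methylthio group sits on C5, a trifluoromethoxy group sits on C9, and C2 and C6 are methylene carbons with two hydrogens each.

As drawn, from left to right, this step is a [3,3] rearrangement of an O-allylic thiono compound to the S-allylic thiolo compound, drawn as one step.

What do you have on the left? You have a thiocarbonyl compound in which O4 links C5 to the three-carbon chain through C2. And on the right? You have a carbonyl compound in which S8 links C5 to that chain through C6. Which bond is new on the product side? S8-C6 forms, between the sulfur and the methylene carbon at the far end of the chain. Which bond is gone? O4-C2 breaks, and the oxygen stays on C5 alone. What happens at C5 itself? S8-C5 drops to a single bond, and C5-O4 rises to a double bond. And in the chain? C9-C6 drops to a single bond, and C2-C9 rises to a double bond, which makes C2 the methylene end of the chain on the right.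

Everything here is at B3LYP-D3(BJ)/def2-SVP in the gas phase, the geometries and harmonic frequencies too; both reaction energies are taken between the reactant and the product, each at its lowest located minimum, the reactant side's energy being taken off the product side's; the class is one in which one molecule becomes another. A correction of -1.0 kcal/mol leads from this step's reaction energy of -13.5 kcal/mol in electronic energy to -14.5 kcal/mol with zero-point energy. Every vibration keeps some energy even at absolute zero, its zero-point energy; as many molecules leave as entered, and what changes is how stiff the vibrations are. Across all classes, over 14,077 computed steps in which one molecule becomes another (none larger than 26 non-hydrogen atoms), 0.0 kcal/mol is the median correction, and from -0.9 kcal/mol to +1.8 kcal/mol lie four in five; where no class is known, nothing is added to the electronic reaction energy; keep a margin of 1.8 kcal/mol. Among 344 counted steps of this class the median correction is -0.8 kcal/mol; -1.0 kcal/mol to -0.7 kcal/mol holds four in five; this step's own correction lies at the lower end of that range. The reaction energy with zero-point energy of a further step of this class is estimated by its electronic reaction energy less 0.8 kcal/mol, the margin being 0.2 kcal/mol (how far that range reaches from its median); both margins are on the correction between the two kinds of energy, neither on the level's own error. This step by the coarser rule: -13.5 kcal/mol unchanged, against -14.5 kcal/mol from the calculation, a gap of 1.0 kcal/mol, inside that rule's margin of 1.8 kcal/mol. The class's rule yields -13.5 kcal/mol less 0.8 kcal/mol, that is -14.3 kcal/mol, and leaves 0.2 kcal/mol to the computed -14.5 kcal/mol: inside the class's margin of 0.2 kcal/mol; on this step the class's rule is the closer of the two.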